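What could the forecaster see? The two drawn structures, the bonds that change, and the question. No energy, no distance, no picture of the saddle point. I begin where it began.

The reactant is `C[CH:4]1[CH:1]=[C:8](C)[CH:9]1N`. I read a ring of four carbons: C4, C1, C8, C9. C1 and C8 share the double bond. C4 bears a methyl group, C8 bears a methyl group, C9 bears the amino group. The product is `C/[CH:4]=[CH:1]\[C:8](C)=[CH:9]/N`, an open chain with two double bonds. I set the two drawings side by side. C9-C4 breaks. C8-C9 rises to a double bond. C8-C1 drops to a single bond. C1-C4 rises to a double bond. Four atoms, four bonds, one ring that opens. That is all the drawings tell me.

Now the forecast. The forecaster reasoned that the electrons of the breaking bond would merge with the ring's double bond while the two end carbons turn in the same sense. It reasoned that the methyl group on C4 and the amino group on C9 would both turn inward. In the forecaster's view inward turning should be the unfavourable sense for both groups. The forecaster argued that the lone pair of the amino group would be pushed against the filled orbital of the breaking bond. It thought the inward methyl group should pay a smaller penalty of the same kind. The methyl group on C8 was expected to matter only slightly. The forecaster concluded that both inward groups should add to the cost of the parent ring opening, so it expected a high barrier. For the breaking bond it guessed a stretch typical of such openings, with some rotation under way. For the position it expected a central transition state, and it reasoned that the barrier's height and the shape of the product would speak for that.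

Now the saddle point itself. The reacting atoms form a ring of four atoms there. The bond I ask about is the one that breaks, and the calculation gives a C9-C4 distance of 2.30 Å at the transition state. For what follows, charges are IAO charges and bond orders are Wiberg bond orders in the IAO basis, at B3LYP-D3(BJ)/def2-SVP on the data set's geometries. The calculation shows C9-C4 with a bond order of 0.48 at the transition state. On how far that is: C9-C4 has made 53% of its change in bond order. Around the rest of the ring the calculation gives C8-C9 with a bond order of 1.24, C8-C1 with a bond order of 1.56 and C1-C4 with a bond order of 1.34. On the two carbons that part, it puts 0.00 e on C9 and -0.17 e on C4.

How high is it? A word on convention: unless something else is named, an energy here is an electronic energy at B3LYP-D3/TZVP in the gas phase, and a barrier is counted from the reactant as the data set optimised it on its own. The saddle point and the energies, at B3LYP-D3/TZVP, come from the RGD1 data set, which assigned the saddle point to this reaction with a trained classifier and reports no path followed from it at a DFT level; ours, on the data set's geometries, are the bond orders and charges, at B3LYP-D3(BJ)/def2-SVP. The data set lists this step in the opposite direction: the side told here as the reactant is the one that it lists as the product, and the barrier told here is counted from the data set's own energies of the saddle point and of that side.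

For the ring opening the calculation gives a barrier of 42.0 kcal/mol in electronic energy at B3LYP-D3/TZVP in the gas phase (above the reactant as the data set optimised it on its own). Between the two sides it gives a -14.1 kcal/mol reaction energy in electronic energy at B3LYP-D3/TZVP in the gas phase (between the molecules of the two sides, each as the data set optimised it on its own). For the way back it gives a reverse barrier in electronic energy at B3LYP-D3/TZVP in the gas phase (above the product as the data set optimised it on its own) that comes to 56.1 kcal/mol.

I go item by item. On the barrier: the blind forecast of 46.0 kcal/mol for the barrier in electronic energy at B3LYP-D3/TZVP in the gas phase (above the reactant as the data set optimised it on its own) was 4.0 kcal/mol too high. On the breaking bond: the blind forecast of 2.15 Å for C9-C4 at the transition state was 0.15 Å too short, which counts as a hit. On the position of the saddle point: the blind forecast that the transition state would be central holds: this is a central transition state.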